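Start with what is drawn. The azide `C[N:3]=[N+:5]=[N-:7]` has three nitrogens in a row: N3 carries the methyl group, N5 stands in the middle, and N7 is the bare end with nothing on it. The ring partner `CCO[C:1]1=[CH:6]CCCC1` is a six-membered ring with one double bond, between C1 and C6. C1 carries the ethoxy group through its oxygen and has no hydrogen, while C6 carries one hydrogen and is joined to a ring methylene. Each partner therefore brings two different ends, so the azide can add in two ways.

In one path, drawn as `C[N:3]=[N+:5]=[N-:7].CCO[C:1]1=[CH:6]CCCC1>>CCO[C@@:1]12CCCC[C@@H:6]1[N:7]=[N:5][N:3]2C`, N3-C1 forms and N7-C6 forms. This path goes by the name ethoxy-bearing carbon at substituted nitrogen, and it joins the methyl-bearing nitrogen to the carbon that holds the ethoxy group. In the other path, drawn as `C[N:3]=[N+:5]=[N-:7].CCO[C:1]1=[CH:6]CCCC1>>CCO[C@:1]12CCCC[C@H:6]1[N:3](C)[N:5]=[N:7]2`, N3-C6 forms and N7-C1 forms. This one goes by the name ethoxy-bearing carbon at terminal nitrogen, and there the bare end of the azide goes to the ethoxy carbon. Both products have a five-membered ring of three nitrogens and two carbons fused to the six-membered ring: `CCO[C@@:1]12CCCC[C@@H:6]1[N:7]=[N:5][N:3]2C` on one path and `CCO[C@:1]12CCCC[C@H:6]1[N:3](C)[N:5]=[N:7]2` on the other. In each, C1-C6 drops to a single bond, and N3-N5 drops to a single bond as well. At the transition state of either path the reacting atoms form a ring of five atoms.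

What could one guess from the structures alone? The forecaster reasoned that the ethoxy oxygen would push electron density onto C6. The forecaster reasoned that C1 would be the end better at accepting electrons. It thought that the azide would react mainly through its empty frontier orbital and that this orbital would sit mostly on N7. The forecaster argued that N7 meeting C6 would be the governing match and that N3 would have to go to C1. The forecaster judged that the rival pairing would be an orbital mismatch. The forecaster expected that the ethoxy-bearing carbon at substituted nitrogen path would have the lower barrier. It guessed a size for the gap between the two barriers as well.

For the energies, here the level is ωB97M-V/def2-TZVP//B3LYP-D3(BJ)/def2-SVP in the gas phase, energies are told in electronic energy and a barrier is measured from the separated molecules, save where something else is named. On the order of the two barriers, the blind forecast that the ethoxy-bearing carbon at substituted nitrogen path would have the lower barrier holds: the barrier in electronic energy above the separated molecules at ωB97M-V/def2-TZVP//B3LYP-D3(BJ)/def2-SVP in the gas phase on the ethoxy-bearing carbon at terminal nitrogen path, 26.9 kcal/mol, is higher than that on the ethoxy-bearing carbon at substituted nitrogen path, 22.7 kcal/mol. The blind forecast of 3.0 kcal/mol for the gap by which the ethoxy-bearing carbon at substituted nitrogen path would lie below the other, both barriers taken in electronic energy above the separated molecules at ωB97M-V/def2-TZVP//B3LYP-D3(BJ)/def2-SVP in the gas phase, came out 1.2 kcal/mol too small, which counts as a hit. In the calculation, the barrier in electronic energy above the separated molecules at ωB97M-V/def2-TZVP//B3LYP-D3(BJ)/def2-SVP in the gas phase of the ethoxy-bearing carbon at substituted nitrogen path lies 4.2 kcal/mol below that of the ethoxy-bearing carbon at terminal nitrogen path. On these barriers, the ethoxy-bearing carbon at substituted nitrogen path is favoured over the ethoxy-bearing carbon at terminal nitrogen path, of the paths computed. Taken with the method used for the geometries, the barrier in electronic energy above the separated molecules at B3LYP-D3(BJ)/def2-SVP in the gas phase on the ethoxy-bearing carbon at substituted nitrogen path, 16.1 kcal/mol, is lower than that on the ethoxy-bearing carbon at terminal nitrogen path, 20.4 kcal/mol. Going on to the two products, the reaction energy in electronic energy between the separate, relaxed molecules of the two sides at ωB97M-V/def2-TZVP//B3LYP-D3(BJ)/def2-SVP in the gas phase on the ethoxy-bearing carbon at terminal nitrogen path, -29.5 kcal/mol, is higher than that on the ethoxy-bearing carbon at substituted nitrogen path, -32.0 kcal/mol.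

Now for the saddle points themselves, and what can be read there about the bonds and the atoms. For this part, the charges are IAO charges and the bond orders are of Wiberg's kind, in the IAO basis, at B3LYP-D3(BJ)/def2-SVP. The transition state is early in both paths. With N3 bonding to C1, the optimised structure has N3-C1 at 2.28 Å and N7-C6 at 2.02 Å at the transition state of the ethoxy-bearing carbon at substituted nitrogen path. At the transition state of the ethoxy-bearing carbon at substituted nitrogen path, N7-C6 is further along than N3-C1. The rival pairing of N3 with C6 shows N3-C6 at 2.13 Å and N7-C1 at 2.16 Å at the transition state of the ethoxy-bearing carbon at terminal nitrogen path.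

Next come the atoms that meet. At the bare end of the azide, the charge on N7 at the transition state of the ethoxy-bearing carbon at terminal nitrogen path, -0.21 e, and that at the transition state of the ethoxy-bearing carbon at substituted nitrogen path, -0.21 e, are about the same. At the methyl-bearing end, the charge on N3 at the transition state of the ethoxy-bearing carbon at substituted nitrogen path, -0.27 e, is more negative than that at the transition state of the ethoxy-bearing carbon at terminal nitrogen path, -0.22 e. On the two ring carbons of the pairing of N3 with C1, the calculation finds 0.26 e on C1 at the transition state of the ethoxy-bearing carbon at substituted nitrogen path and -0.18 e on C6. The rival pairing has 0.20 e on C1 at the transition state of the ethoxy-bearing carbon at terminal nitrogen path and -0.14 e on C6. Does the charge on N3 at the transition state go along with the barrier in this pair?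

In this pair the lower barrier in electronic energy above the separated molecules at ωB97M-V/def2-TZVP//B3LYP-D3(BJ)/def2-SVP in the gas phase goes with the more negative charge on N3 at the transition state.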